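The bonds to be made and broken are read from `CC(=O)O[C:2]1=[CH:4][CH:6]=[CH:5][C:7](C)(C)[S:1]1>>CC(=O)O[C:2](/[CH:4]=[CH:6]\[CH:5]=[C:7](C)C)=[S:1]`: S1-C7 is the one bond that breaks, and no two atoms that were unbonded become bonded. The step drawn here, read from left to right, is a six-electron ring opening of a 2H-thiopyran, in which the bond from sulfur to the saturated ring carbon breaks, to an open-chain thiocarbonyl compound with a cis middle double bond. The reactant is a six-membered ring of S1, C2, C4, C6, C5 and C7, with double bonds drawn at C4-C2 and C5-C6. C2 bears S1 and the oxygen of an acetoxy group. C7 bears S1 and two methyl groups, and C4, C6 and C5 each carry one hydrogen. S1-C2 rises to a double bond: S1 is now a terminal thiocarbonyl sulfur bonded to C2 alone, and the acetoxy group stands on that same carbon. C4-C2 drops to a single bond and C6-C4 rises to a double bond. C5-C6 drops to a single bond and C7-C5 rises to a double bond, which places C7 with its two methyl groups at the other end of the chain. Electronic energies in the gas phase, barriers from the reactant at its lowest located minimum; both levels on geometries from B3LYP-D3(BJ)/def2-SVP. From B3LYP/def2-SVP to B3LYP-D3(BJ)/def2-SVP this step's barrier goes from 21.6 kcal/mol to 22.2 kcal/mol: by +0.6 kcal/mol. Eight of ten of the 290 steps of its class computed alike show a move between -0.1 kcal/mol and +0.5 kcal/mol, with a median of +0.1 kcal/mol: this step lies over the upper end of that span. The class's median move, +0.1 kcal/mol, is slight, and the allowance is what counts; the B3LYP-D3(BJ)/def2-SVP barrier of a next step computed alike is estimated from its B3LYP/def2-SVP barrier by adding the class's median, and 0.4 kcal/mol is the allowance: for eight of ten or more of the counted steps the allowance was enough. If nothing is added, this step's barrier at B3LYP/def2-SVP is 0.6 kcal/mol off the one at B3LYP-D3(BJ)/def2-SVP; counting the median in, the sum is 21.7 kcal/mol, the distance 0.5 kcal/mol: outside the allowance. This step is one of the 290 steps counted. With the geometries unchanged, a better level, ωB97M-V/def2-TZVP, gives this step a barrier of 30.2 kcal/mol.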